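I start with what the forecaster could see. It had the two drawn structures, the list of bonds that change, the level and the medium. It had no energy, no length, no bond order. I put myself in the same seat and read the drawing.

The reactant is `C#C[C@@H:2]1C[CH:9]=[CH:3][CH:1]=[CH:5]1`. It is a six-membered ring. C2 is the saturated carbon. It carries H2 and the ethynyl group. On one side C2 is joined to C5, on the other to a methylene carbon, and that methylene is joined to C9. The drawn double bonds lie between C5 and C1 and between C3 and C9. The product is `C#C[C:2]1=[CH:5][CH:1]=[CH:3][CH2:9]C1`. There the former H2 stands on C9, and the ethynyl group stands on a carbon with a double bond.

What must happen is plain from that. H2-C2 breaks. H2-C9 forms. C2-C5 rises to a double bond. C1-C3 rises to a double bond. C5-C1 drops to a single bond. C3-C9 drops to a single bond. One hydrogen moves, and the double bonds move round the ring with it.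

Now the forecast. The forecaster pictured a hydrogen shift from one end of the five-carbon chain to the other, with H2 bridging C2 and C9. The forecaster reasoned that the parent shift is demanding because one bond to hydrogen must be given up while the new one is only partly made. It reasoned that the ethynyl group would share the electron density developing at C2 and would trim the barrier somewhat. For the geometry, the forecaster expected H2 roughly midway between the two carbons, with both partial bonds stretched. The forecaster thought the step should release some energy, so the saddle point should lean a little toward the reactant. It expected H2-C2 to be the somewhat shorter of the two contacts. The forecaster judged the asymmetry small, and its guess for the position of the transition state was central.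

I go to the geometry next. The hydrogen starts bonded, and the optimised structure has H2-C2 at 1.11 Å at the reactant end of the path. At the saddle point I find H2-C2 at 1.51 Å at the transition state. On this contact, the forecast of 1.40 Å for H2-C2 was 0.11 Å too short, which counts as a hit. The other contact comes next, and the calculation finds H2-C9 at 1.55 Å. The forecast of 1.45 Å for H2-C9 was 0.10 Å too short, which counts as a hit.

How far have the bonds come? One convention is needed here: the charges are IAO charges and the bond orders are of Wiberg's kind, in the IAO basis, at B3LYP-D3(BJ)/def2-SVP. For the departing contact, H2-C2 stands at 52% of its change in bond order at the transition state. For the arriving contact, H2-C9 stands at 44% of its change in bond order. Over both, on average the two forming and breaking bonds stand at 48% of their change in bond order. The ring bonds take part too, and I read C2-C5 with a bond order of 1.29 and C5-C1 with a bond order of 1.50. As to where the saddle point lies, the blind forecast that the transition state would be central holds: this is a central transition state.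

Only the height is left. Before any energy, the convention: barriers are counted from the minimum at the reactant end of the path; unless something else is named they are given in electronic energy, in the gas phase, at ωB97M-V/def2-TZVP//B3LYP-D3(BJ)/def2-SVP. Computed for the shift of H2 is a 41.3 kcal/mol barrier in electronic energy above the minimum at the reactant end of the path at ωB97M-V/def2-TZVP//B3LYP-D3(BJ)/def2-SVP in the gas phase. Set against that number, the blind forecast of 35.0 kcal/mol for the barrier in electronic energy above the minimum at the reactant end of the path at ωB97M-V/def2-TZVP//B3LYP-D3(BJ)/def2-SVP in the gas phase was 6.3 kcal/mol too low.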